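Read as drawn, `Cc1ccc([C:4]2=[CH:1][CH:6]=[CH:9][C@@H:8]2[SiH3:5])cc1>>Cc1ccc([C:4]2=[CH:8][C@@H:9]([SiH3:5])[CH:6]=[CH:1]2)cc1` places a silyl group, Si5 with its three hydrogens, on the ring carbon C8, and a para-tolyl group on C4, the ring neighbour of C8. The step drawn here, read from left to right, is a [1,5]-sigmatropic shift of a silyl group around a cyclopentadiene ring.

The reactant is a cyclopentadiene whose five ring atoms run C4, C1, C6, C9, C8 and back to C4. C4 carries the aryl group and bears no hydrogen, and the methyl group of that aryl group stands para to the ring bond at C4. C1, C6 and C9 each bear one hydrogen. C8 bears one hydrogen and the silyl group; it is the one saturated carbon of the ring and a stereocentre. The two double bonds as drawn are C1-C4 and C9-C6, linked through the single bond C6-C1. C8 has two ring neighbours: C4 on one side and C9 on the other. C9 is the atom that receives silicon.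

Two bonds to silicon change: Si5-C8 breaks and Si5-C9 forms. Four ring bonds change their order as drawn. C8-C4 rises to a double bond and C6-C1 rises to a double bond, while C9-C6 drops to a single bond and C1-C4 drops to a single bond. The five-membered ring stays intact in the drawing, with the same atoms in the same sequence.

The product is a new cyclopentadiene isomer whose saturated carbon and stereocentre is C9, bearing the silyl group and one hydrogen. C8 now bears one hydrogen alone. The aryl group remains on C4, which is now separated from C9 by C8.

The geometries come from B3LYP-D3(BJ)/def2-SVP; the barriers, electronic energies in the gas phase, count from the reactant at its lowest located minimum. From B3LYP-D3(BJ)/def2-SVP to B3LYP-D3(BJ)/def2-TZVP this step's barrier goes from 14.9 kcal/mol to 14.5 kcal/mol: by -0.4 kcal/mol. The 212 steps of its class computed alike show -0.1 kcal/mol in the median for that change, eight of ten between -0.5 kcal/mol and +0.3 kcal/mol: this step lies inside that span. The class's median move, -0.1 kcal/mol, is small: what counts on a next step of this class computed alike is the allowance: the barrier at B3LYP-D3(BJ)/def2-SVP with the median added came within 0.4 kcal/mol of the barrier at B3LYP-D3(BJ)/def2-TZVP in eight of ten or more of these steps. Tried on this step: 14.8 kcal/mol expected, 14.5 kcal/mol found at B3LYP-D3(BJ)/def2-TZVP: off by 0.3 kcal/mol, inside the allowance.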